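What does the step `C[C:6](C)=[NH:4].CC(C)[CH:2]([OH:1])[CH3:7]>>CC(C)[CH:2]=[O:1].C[C:6](C)([NH2:4])[CH3:7]` do at its named atoms, and what barrier does it carry? Two methyl groups sit on C6, which is joined by a double bond to N4, and N4 bears one hydrogen. C2 bears O1, the methyl carbon C7, an isopropyl group and one hydrogen, and O1 bears H1. What is called its class here: steps of two public data sets, computed anew, whose bonds form, break and change in order between the same elements and in the same pattern as this one's. The imine `C[C:6](C)=[NH:4]` and the secondary alcohol `CC(C)[CH:2]([CH3:7])[OH:1]` are both neutral, no atom on either side of the reaction carries a formal charge, and no ring stands in any of the four molecules as drawn. The two molecules are joined at two places in this step. C6-C7 forms and C7-C2 breaks, so the methyl carbon C7 passes from the alcohol to the imine carbon. N4-H1 forms and H1-O1 breaks, so the hydroxyl hydrogen passes from O1 to N4. C2-O1 rises to a double bond. C6-N4 drops to a single bond. At the saddle point the reacting atoms C6, C7, C2, O1, H1 and N4 form a ring of six atoms. The isopropyl group on C2 and the two methyl groups on C6 take part in none of these bond changes, and the hydrogens on C2 and N4 stay where they are. The products are the aldehyde `CC(C)[CH:2]=[O:1]`, in which C2 bears the isopropyl group, its hydrogen and the double bond to O1, and the primary amine `C[C:6](C)([CH3:7])[NH2:4]`, in which C6 bears three methyl groups and N4 bears two hydrogens. Barriers from the separated molecules, in electronic energy, in the gas phase, on geometries optimised at B3LYP-D3(BJ)/def2-SVP. At M06-2X/def2-TZVP this step's barrier is 64.2 kcal/mol, at ωB97M-V/def2-TZVP 63.8 kcal/mol: a move by -0.4 kcal/mol. Its class, 130 steps computed alike, has a median of +0.6 kcal/mol for that change, with eight of ten from -0.6 kcal/mol to +1.4 kcal/mol: this step lies inside that span. In eight of ten or more of these steps the class's median, added to the barrier at M06-2X/def2-TZVP, gave the barrier at ωB97M-V/def2-TZVP to within 1.2 kcal/mol: on a next step of the class computed alike allow for that much. This step's own sum, 64.8 kcal/mol, misses its barrier at ωB97M-V/def2-TZVP by 1.0 kcal/mol: within the allowance; taken as it is, the barrier at M06-2X/def2-TZVP misses that at ωB97M-V/def2-TZVP by 0.4 kcal/mol; this step is one of the 130 steps counted.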